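Which groups sit on the reacting atoms, and what can be claimed before any energy is at hand? The drawing comes before everything else: `C[Si](C)(C)O[C:5]1=[CH:1][C:7](=O)[C@H:3]1C>>C[Si](C)(C)O/[C:5](=[CH:3]\C)[CH:1]=[C:7]=O`. The reactant has a four-membered ring of carbon atoms. C5 carries the trimethylsilyloxy group, C3 carries a methyl group and one hydrogen, C7 is the carbonyl carbon, and C1, with its single hydrogen, lies between C5 and C7. C7-C3 breaks, and the ring is gone. C7-C1 rises to a double bond, C5-C3 rises to a double bond, and C1-C5 drops to a single bond. The trimethylsilyloxy group stays on C5, the methyl group stays on C3, and C7 keeps its oxygen.

The step drawn here, read from left to right, is an electrocyclic ring opening of a cyclobutenone to a vinylketene.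

The saddle point and the minima on both sides were optimised at B3LYP-D3(BJ)/def2-SVP, and every other level here is a single point on those geometries. What barrier does each level give, and what reaction energy? How far apart do these numbers stand for this one saddle point? A sceptic wants a convention settled before any of that: barriers are counted from the reactant at its lowest located minimum; unless something else is named they are given in electronic energy, in the gas phase, at B3LYP-D3(BJ)/def2-SVP.

How high is the barrier where the geometries were found? Here the calculation arrives at a barrier in electronic energy above the reactant at its lowest located minimum at B3LYP-D3(BJ)/def2-SVP in the gas phase that comes to 23.4 kcal/mol. What remains once the dispersion term is taken away? That single point yields a barrier in electronic energy above the reactant at its lowest located minimum at B3LYP/def2-SVP//B3LYP-D3(BJ)/def2-SVP in the gas phase that comes to 24.2 kcal/mol. What does another level give on the same structures? The answer is a barrier in electronic energy above the reactant at its lowest located minimum at M06-2X/6-31G(d)//B3LYP-D3(BJ)/def2-SVP in the gas phase that comes to 27.5 kcal/mol. And a level with yet another basis set? The last single point delivers a barrier in electronic energy above the reactant at its lowest located minimum at ωB97X-D/def2-TZVP//B3LYP-D3(BJ)/def2-SVP in the gas phase that comes to 27.6 kcal/mol.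

Now the other end of the path: what separates reactant and product? The geometry's own level delivers a 1.3 kcal/mol reaction energy in electronic energy between the reactant and the product, each at its lowest located minimum at B3LYP-D3(BJ)/def2-SVP in the gas phase. The single point that leaves out the dispersion term brings a 3.6 kcal/mol reaction energy in electronic energy between the reactant and the product, each at its lowest located minimum at B3LYP/def2-SVP//B3LYP-D3(BJ)/def2-SVP in the gas phase. Then come a 3.4 kcal/mol reaction energy in electronic energy between the reactant and the product, each at its lowest located minimum at M06-2X/6-31G(d)//B3LYP-D3(BJ)/def2-SVP in the gas phase and a 4.7 kcal/mol reaction energy in electronic energy between the reactant and the product, each at its lowest located minimum at ωB97X-D/def2-TZVP//B3LYP-D3(BJ)/def2-SVP in the gas phase.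

What separates each barrier from the one at the geometry's own level? The dispersion term needs checking on its own account. At B3LYP-D3(BJ)/def2-SVP, in electronic energy, the D3(BJ) dispersion term moves the barrier, counted from the reactant at its lowest located minimum, by 0.8 kcal/mol, which counts as about the same. What does the change to the next level do? In electronic energy in the gas phase, the change from B3LYP-D3(BJ)/def2-SVP to M06-2X/6-31G(d)//B3LYP-D3(BJ)/def2-SVP raises the barrier, counted from the reactant at its lowest located minimum, by 4.1 kcal/mol. And the change to the last one? In electronic energy in the gas phase, the change from B3LYP-D3(BJ)/def2-SVP to ωB97X-D/def2-TZVP//B3LYP-D3(BJ)/def2-SVP raises the barrier, counted from the reactant at its lowest located minimum, by 4.2 kcal/mol.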